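How does this open chain turn into the ring on the right of the arrow, and how high is the barrier on the way?

Start with the drawing: `FC(F)(F)c1cccc([C:2]#[N+:3][N-:9][C:7](c2ccccc2)=[O:5])c1>>FC(F)(F)c1cccc(-[c:2]2[o:5][c:7](-c3ccccc3)[n:9][n:3]2)c1`. On the left, C2 carries a phenyl ring, and that ring bears a trifluoromethyl group meta to C2. C2 has one other neighbour, N3, and the two are drawn with a triple bond. N3 carries the formal plus charge. Next to it stands N9, which carries the formal minus charge. N9 is bonded to C7, the carbon of a carbonyl group: C7 holds O5 by a double bond and carries a plain phenyl ring as its third substituent. Read along the backbone, the atoms run C2, N3, N9, C7, O5, an unbranched chain whose two ends are C2 and O5.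

Now look at the right side of the arrow. There C2 and O5 are bonded to each other, and C2-O5 is the one new bond. The product holds a five-membered ring of two carbons, two nitrogens and one oxygen, with a phenyl ring on each of its carbons. No atom is gained or lost, so the product is an isomer of the reactant. The drawing changes at three further bonds. C2-N3 drops to a double bond, C7-O5 drops to a single bond, and N9-C7 rises to a double bond. The nitrogen-nitrogen bond is drawn single on both sides, and neither phenyl ring takes part in the change. The formal charges are gone on the right, where the product is drawn neutral at every atom. All of this belongs to one reaction step, and the barrier asked about is the barrier of that step.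

Each number in a solvent rests on single points at the gas-phase geometries, in electronic energy at B3LYP-D3(BJ)/def2-SVP, and is set against the gas phase; the barrier is counted from the minimum at the reactant end of the path; up to 0.5 kcal/mol counts as about the same. For this ring closure, the calculation finds a barrier of 6.3 kcal/mol in the gas phase. Acetonitrile raises the barrier by 1.7 kcal/mol in the conductor-like model and raises it by 1.8 kcal/mol in SMD. Toluene raises the barrier by 0.9 kcal/mol in the conductor-like model and raises it by 1.5 kcal/mol in SMD. Of the two solvents in the conductor-like model, acetonitrile gives the higher barrier, by 0.8 kcal/mol. The charges are IAO charges. The labelled atoms are the carbons C2 and C7, the nitrogens N3 and N9, and the oxygen O5 of the chain as drawn; at them C2-O5 forms, N9-C7 rises to a double bond, C2-N3 drops to a double bond and C7-O5 drops to a single bond. At the transition state the labelled atoms bear about as much charge, signs aside, as at the reactant end of the path. In every 100 steps computed alike whose labelled atoms bear about as much charge, signs aside, at the transition state, acetonitrile in the conductor-like model lowers the barrier in 46, raises it in 18 and leaves it about the same in 36: this step belongs to the 18 with the higher barrier; in SMD acetonitrile raises this step's barrier.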